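On seeing the two structures, the forecaster pictured a single ring-shaped handover. It reasoned that the hydrogen on nitrogen would move to the end carbon of the double bond while the carbonyl oxygen would close onto the carbon that carries the methoxy group.

What the drawings themselves show is quickly told. Partner A is `[NH2:1][C:3](=[O:5])O`, which bears N1, C3, H1 and O5, and partner B is `[CH2:6]=[C:9](C)OC`, which bears C6 and C9. The full change is `O[C:3](=[O:5])[NH2:1].CO[C:9](C)=[CH2:6]>>[H]/[N:1]=[C:3](\O)[O:5][C:9](C)(OC)[CH3:6]`. H1 starts out bonded to N1 and ends up bonded to C6. O5 starts out as the carbonyl oxygen on C3 and ends up joined to C9. In the drawn product the double bond sits between C3 and N1, and C9 and C6 are joined by a single bond, as are C3 and O5. The product `[H]/[N:1]=[C:3](\O)[O:5][C:9](C)([CH3:6])OC` carries two methyl groups and a methoxy group on C9. Counting round N1, H1, C6, C9, O5 and C3 gives a ring of six atoms.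

The forecaster reasoned that the methoxy group would push electron density toward C6, so that C6 should be the place where the incoming hydrogen lands. It thought that any positive charge growing on C9 would be steadied by the ether oxygen next to it. The forecaster argued that the hydrogen transfer should therefore run in front of the closing of the carbon-oxygen bond. On the cost, the forecaster judged that passing a hydrogen from nitrogen to carbon inside such a ring would be costly, since the overlap for the bridging hydrogen was thought to be poor. For the geometry, the forecaster pictured the hydrogen roughly midway between its old and its new partner, and it expected the hydrogen to stay somewhat nearer to the nitrogen. The forecaster concluded that a hydrogen transfer in mid-course and a slower oxygen-carbon closure would make the saddle point central.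

Now to the optimised structures, starting with the hydrogen that moves. In partner A, before anything happens, the calculation finds an N1-H1 distance of 1.02 Å at the reactant end of the path. At the saddle point the same pair of atoms shows an N1-H1 distance of 1.51 Å at the transition state. For the old bond of the hydrogen, the forecast of 1.30 Å for N1-H1 came out 0.21 Å too short. The other side of the hydrogen is the carbon that receives it. There the saddle point has a C6-H1 distance of 1.23 Å, to be set beside a C6-H1 distance of 1.10 Å at the product end of the path. The blind forecast of 1.40 Å for C6-H1 at the transition state came out 0.17 Å too long.

The remaining new contact is the one from the oxygen to the methoxy-bearing carbon. The optimised saddle point keeps a C9-O5 distance of 2.23 Å, and the finished bond comes out with a C9-O5 distance of 1.47 Å at the product end of the path.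

Distances are one way of asking how far each bond has come; bond orders are another. A word on definitions: the charges are IAO charges and the bond orders are of Wiberg's kind, in the IAO basis, at B3LYP-D3(BJ)/def2-SVP. On that scale N1-H1 has covered 68% of the way to its product bond order at the transition state, and C6-H1 has covered 63% of the way to its product bond order. For the oxygen end of the ring, C9-O5 has covered 23% of the way to its product bond order. Over all three, on average the three forming and breaking bonds stand at 51% of their change in bond order. As to where the saddle point lies between the two ends, the blind forecast that the transition state would be central holds: the transition state is central.

What is left is the height of the climb. The convention comes before the value: barriers are counted from the separated molecules; unless something else is named they are given in electronic energy, in the gas phase, at ωB97M-V/def2-TZVP//B3LYP-D3(BJ)/def2-SVP. At the level used for the geometry, the two partners face a 27.2 kcal/mol barrier in electronic energy above the separated molecules at B3LYP-D3(BJ)/def2-SVP in the gas phase. That value can be split into what it costs to bend each partner into its saddle-point shape and what the bent partners get back from each other: the 64.9 kcal/mol of electronic energy to distort partner A, the 20.8 kcal/mol of electronic energy to distort partner B and the electronic interaction energy of -58.5 kcal/mol between them add up to the barrier of 27.2 kcal/mol in electronic energy above the separated molecules at B3LYP-D3(BJ)/def2-SVP in the gas phase. With the energy recomputed on the same geometry, the result is a 32.5 kcal/mol barrier in electronic energy above the separated molecules at ωB97M-V/def2-TZVP//B3LYP-D3(BJ)/def2-SVP in the gas phase. Against that figure, the blind forecast of 32.0 kcal/mol for the barrier in electronic energy above the separated molecules at ωB97M-V/def2-TZVP//B3LYP-D3(BJ)/def2-SVP in the gas phase came out 0.5 kcal/mol too low, which counts as a hit.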